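`COC(=O)[C:9]1=[C:2](c2ccccc2)[O:5][C:3](=[O:7])[C:4]1=[O:10]>>COC(=O)[C:9]([C:2](c1ccccc1)=[O:5])=[C:4]=[O:10].[C-:3]#[O+:7]`

`c1ccc([C:2]2=[C:9](C3CCC3)[C:4](=[O:10])[C:3](=[O:7])[O:5]2)cc1>>[O+:7]#[C-:3].c1ccc([C:2](=[O:5])[C:9](C2CCC2)=[C:4]=[O:10])cc1`

The two reactions drawn here belong to one class: read from left to right, each is a loss of carbon monoxide from a furan-2,3-dione to an alpha-oxoketene.

Between the two structures there is one change: the group on C9. The methoxycarbonyl member carries an ester group there, joined through its carbonyl carbon; the cyclobutyl member carries a saturated ring of four carbons, joined through one of them. Each starting molecule is a five-membered ring of C2, C9, C4, C3 and O5. C2 bears a phenyl group and is double-bonded to C9. C4 is a ketone carbon with its oxygen O10. C3 bears O7 and is bonded to the ring oxygen O5, which makes it the carbonyl carbon of a cyclic ester.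

In both reactions two bonds break: O5-C3 and C3-C4. C3 leaves the ring with O7 as carbon monoxide, and C3-O7 ends as the triple bond of that molecule. No bond forms between atoms that were apart. In the open chain that remains, O5-C2 rises to a double bond, which gives a ketone carbonyl on the carbon bearing the phenyl group. C9-C2 drops to a single bond, and C4-C9 rises to a double bond, so C9, C4 and O10 make up the ketene unit. C9 is an end of neither broken bond; it stands next to C4, an end of C3-C4. The group on C9 stays attached there, on the ketene carbon of the alpha-oxoketene product.

At 1.0 kcal/mol or less a gap counts as too close to call; the zero of both barriers is the reactant at its lowest located minimum; the kind of energy and the level stay the same throughout: electronic energy, at B3LYP-D3(BJ)/def2-SVP; no structure is optimised anew in the solvent model: the geometries are the gas-phase ones. For the methoxycarbonyl member the barrier in the gas phase is 31.2 kcal/mol, for the cyclobutyl member it is 34.2 kcal/mol; the methoxycarbonyl member's is the lower by 3.0 kcal/mol. The methoxycarbonyl member comes to a barrier of 32.1 kcal/mol in a conductor-like polarizable continuum model of toluene, the cyclobutyl member to one of 35.8 kcal/mol: the methoxycarbonyl member has the lower barrier, by 3.7 kcal/mol. Set against the gas phase, the conductor-like model of toluene moves the methoxycarbonyl member's barrier by +0.9 kcal/mol and the cyclobutyl member's by +1.6 kcal/mol: the gap (the cyclobutyl member's barrier less the methoxycarbonyl member's) goes from +3.0 kcal/mol to +3.7 kcal/mol and so moves by 0.7 kcal/mol. Across 345 counted pairs of 238 reactions in this class, the sizes of the moves have these medians: 1.6 kcal/mol for a barrier, 0.2 kcal/mol for a gap; for eight of ten gaps the move is 0.5 kcal/mol or less; counted over the 196 pairs whose gap is called in the gas phase: the same order in the conductor-like model of toluene in 185, the other order in none, too close to call in 11; this pair is one of those counted. With a further pair of the class in view, take the gap in the gas phase as the estimate of the gap in the conductor-like model of toluene, usually to within 0.5 kcal/mol; a barrier by itself moves by 1.6 kcal/mol in the median, at least twice as far as a gap (0.2 kcal/mol); these numbers leave aside how near the continuum model comes to the truth. This pair's gap moves by 0.7 kcal/mol, beyond the allowance of 0.5 kcal/mol; the methoxycarbonyl member has the lower barrier in the gas phase and in the conductor-like model of toluene alike: the order holds.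

How often such an estimate holds was counted on some computed cases of the class; for further cases it may hold less often.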